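`C[OH:8].[H]/N=[C:6](C)\[C:7](C)=N\[H]`

How strongly does the barrier of this step depend on the kind of calculation, and what should I allow for on a next step of its kind?

Start with the groups on the reacting atoms, as drawn: methanol brings O8, which carries a methyl group and H8, and the diimine brings C6 and C7, which each carry a methyl group: `C[OH:8].[H]/N=[C:6](C)\[C:7](C)=N\[H]>>[H]/N=[C:6](/C)[O:8]C.[H]/N=[CH:7]\C`. Sorted by what happens to the bonds, this step stands with steps that start from two molecules, from a public data set, recomputed alike, in which likewise a carbon-hydrogen bond forms, a carbon-oxygen bond forms, a carbon-carbon bond breaks and a hydrogen-oxygen bond breaks. For the class it counts which bonds change and which of them share an atom, nothing else in the molecules; no member has more than 10 non-hydrogen atoms.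

Now look closely at the diimine. C6 and C7 are bonded directly to each other, and each is doubly bonded to a nitrogen that holds one hydrogen. Neither carbon has a hydrogen of its own in the reactant, and H8 is the one hydrogen on O8.

Four bonds change among these named atoms. Two bonds break: O8-H8 in methanol and C7-C6, the single bond that joins the two imine carbons. That second break cuts the diimine into two pieces of two carbons each. Two bonds form, O8-C6 and H8-C7, and the two pieces of methanol add across the old carbon-carbon link. At the saddle point, O8, H8, C7 and C6 form a ring of four atoms. In the products, C6 bears a methoxy group beside its methyl group and its imine nitrogen, and C7 bears the former H8 beside its own methyl group and imine nitrogen.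

Electronic energies in the gas phase, barriers from the separated molecules; both levels on geometries from B3LYP-D3(BJ)/def2-SVP. The barrier of this step: 79.8 kcal/mol at M06-2X/def2-TZVP; 79.1 kcal/mol at ωB97M-V/def2-TZVP; the move, -0.7 kcal/mol. That move has a median of -0.3 kcal/mol in its class (69 steps computed alike) and runs from -1.3 kcal/mol to +0.2 kcal/mol in eight of ten: this step lies inside that span. A small median move, -0.3 kcal/mol: the allowance is what to mind; what carries over to a next step computed alike is the barrier at M06-2X/def2-TZVP plus the class's median, with an allowance of 1.0 kcal/mol, as an estimate of the barrier at ωB97M-V/def2-TZVP: in the class itself that held for eight of ten or more of the steps. Left as it stands, this step's 79.8 kcal/mol at M06-2X/def2-TZVP lies 0.7 kcal/mol from its barrier at ωB97M-V/def2-TZVP; adding the median gives 79.5 kcal/mol and leaves 0.4 kcal/mol: within the allowance. This step is itself among the 69 steps counted.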